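The groups at the reacting atoms come first, and the reaction as drawn shows them: `CC(=O)[CH:9]=[N+:5]=[N-:8].CN(C)C(=O)[C:2]#[CH:7]>>CC(=O)[C@H:9]1[N:5]=[N:8][CH:7]=[C:2]1C(=O)N(C)C`. As drawn, from left to right, this step is a 1,3-dipolar cycloaddition of a diazo compound to an alkyne.

What does the diazo partner carry? In `CC(=O)[CH:9]=[N+:5]=[N-:8]`, C9 bears one hydrogen and an acetyl group, joined through its carbonyl carbon. N5 is the central nitrogen, with the formal positive charge, and N8 is the end nitrogen, with the formal negative charge.

What does the alkyne carry? In `CN(C)C(=O)[C:2]#[CH:7]`, C2 bears the dimethylamide group, also joined through its carbonyl carbon, and C7 bears one hydrogen.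

Which bonds change? Two bonds form: C9-C2 and N8-C7. C9-N5 drops to a single bond, and C2-C7 drops to a double bond.

What stands at the end? The product `CC(=O)[C@H:9]1[N:5]=[N:8][CH:7]=[C:2]1C(=O)N(C)C` is a five-membered ring of C9, N5, N8, C7 and C2, and it has no formal charges. The acetyl group and the dimethylamide group stand on neighbouring ring carbons. C9 now has four different substituents and is drawn as a stereocentre.

The geometries are those optimised in the gas phase, and a solvent model enters by single-point energies on them; all barriers rest on electronic energies from B3LYP-D3(BJ)/def2-SVP; a barrier is counted from the separated molecules. This step has a barrier of 10.7 kcal/mol in the gas phase and one of 12.5 kcal/mol in a conductor-like polarizable continuum model of toluene: a change of +1.8 kcal/mol. Among the steps counted for the class, 739 in all, the shift of the barrier has +1.0 kcal/mol as its median and +0.1 kcal/mol to +1.7 kcal/mol as the span of eight in ten; this step, itself counted, lies above that span. Where a further step of this class comes in, the barrier in the conductor-like model of toluene is estimated as the one in the gas phase plus 1.0 kcal/mol; the margin on that is 0.9 kcal/mol (so far does the span reach from its median); the margin tells how well the one medium's barrier can stand in for the other's, nothing on the continuum model's accuracy; the margin of this class is larger than half of its median shift (0.9 kcal/mol against 1.0 kcal/mol): in eight of ten counted steps the barrier shifts the same way, by +0.1 kcal/mol at one end and +1.7 kcal/mol at the other, so the class gives the direction and not the size. This step's barrier by the rule is 10.7 kcal/mol plus 1.0 kcal/mol, which is 11.7 kcal/mol; the calculation in the conductor-like model of toluene gives 12.5 kcal/mol; the two lie 0.8 kcal/mol apart, inside the margin; had nothing been added, 1.8 kcal/mol would lie between the two; the margin goes by the span's longer side, so a step past the end that lies nearer the median may still be inside it.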